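The forecaster could see the structures, the bonds that change, the level and the medium; it could see no number from the calculation, and you should put yourself in that position. Here is the step as drawn: `c1(cc(ccc1O)/C=C/C(=O)OC[C@@H]1[C@@H]2[C@H](O)[C@H](O)C[C@](O2)([C@@]([O-:3])(OCC(F)(F)F)[NH+:7]2CCCC2)O1)O.[nH:2]1cccc[c:4]1=[O:9]>>O([C@]([OH:3])([C@]12O[C@H](COC(/C=C/c3ccc(O)c(c3)O)=O)[C@@H](O2)[C@@H]([C@H](O)C1)O)[N:7]1CCCC1)CC(F)(F)F.c1[c:4]([OH:9])[n:2]ccc1`

In kind, the step is a proton relay by way of 2-pyridone which converts a zwitterionic tetrahedral adduct into the neutral one.

What can you read off the drawing? In the substrate, O3 bears a negative charge and N7 bears a positive charge along with H7. Both atoms sit on one carbon, which also holds a trifluoroethoxy group. The pyridone has H2 on N2 and a double bond from C4 to O9. In the products, the former H2 sits on O3, the former H7 sits on O9, and neither formal charge remains. So O3-H2 and H7-O9 form, while N7-H7 and N2-H2 break.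

What can you reason from that alone? The forecaster reasoned that charge separation on atoms bound to the same carbon would be very costly in the gas phase. It expected neutralising that charge to release a large amount of energy. O3 was thought to remain a strong base, and the forecaster judged H7 to be quite acidic. From these points the forecaster inferred a figure for the barrier.

Next come the lengths at the saddle point. The forecaster pictured O3 pulling hard on H2. That pull should clearly stretch N2-H2. The forecaster assumed an early transition state for a step this exothermic, and it reasoned that H7-O9 should be long there. It guessed a length for each of these two bonds.

Now turn to the calculation. The neural network potential OrbMol v2 produced both geometries and energies. For the numbers that come next, gas-phase electronic energy is meant, measured from the minimum at the start of the path; at the reactant end the molecules form a single complex.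

How does the step balance? It comes out with a reaction energy that comes to -0.3 kcal/mol between the path's two minima, with the products still together as one complex. At this level and between these minima, the step releases less energy than the forecaster expected. And how high is the climb? The computation yields a barrier of 6.6 kcal/mol. The blind forecast of 3.0 kcal/mol for the barrier came out 3.6 kcal/mol too low. The start is one located arrangement of the partners, in one conformer, which need not be the lowest.

Now look at the bonds in turn. For N2-H2 you have an N2-H2 distance of 1.04 Å in the path's first minimum, and the saddle point shows N2-H2 of length 1.37 Å at the saddle point. The forecast of 1.30 Å for N2-H2 turned out 0.07 Å too short.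

What of the other bond that breaks? The reactant has N7-H7 of length 1.04 Å in the path's first minimum. N7-H7 in the transition structure, 1.12 Å, is shorter than N2-H2, 1.37 Å.

Where does H2 go? The transition state has O3-H2 at 1.14 Å at the transition state, and the product has O3-H2 at 1.00 Å at the path's end.

How far have these bonds come? Wiberg bond orders are those of GFN2-xTB. Around H2 the saddle point has a bond order of 0.51 for O3-H2 in the transition state and a bond order of 0.34 for N2-H2. Around H7 it has a bond order of 0.66 for N7-H7 and a bond order of 0.23 for H7-O9. On the pyridone ring it shows a bond order of 1.37 for O9-C4.

One distance remains, on the bond to O9. In the product you find H7-O9 measuring 1.00 Å at the product end of the path, and the saddle point has H7-O9 measuring 1.44 Å in the transition structure. The forecast of 1.40 Å for H7-O9 was 0.04 Å too short. The potential was trained to match ωB97M-V/def2-TZVPD. The energy of the saddle point was lowered by three tenths of a kcal/mol, a correction fitted to DFT on like steps. Electronic energies hold no zero-point energy, while a hydrogen moves in this step.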